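In `CC[C:8](=[CH2:3])[CH:5]=[O:9]` the carbon C8 carries an ethyl group, a terminal methylene C3 through a double bond, and the aldehyde carbon C5, which is doubly bonded to O9. The four atoms C3, C8, C5 and O9 thus make a chain of alternating double and single bonds. The partner `C1[CH:1]=[CH:4]1` is a three-membered carbon ring whose double bond joins C1 and C4, each bearing one hydrogen; the third ring atom is a methylene group. The product `CC[C:8]1=[CH:5][O:9][C@H:4]2C[C@H:1]2[CH2:3]1` shows what has to happen. C3-C1 forms and O9-C4 forms, so two new bonds tie the ends of the chain to the two alkene carbons. C3-C8 drops to a single bond, C5-O9 drops to a single bond, and C1-C4 drops to a single bond, while C8-C5 rises to a double bond. As drawn, the product keeps the three-membered ring and shares its C1-C4 edge with a new ring that contains the oxygen.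

At the saddle point the reacting atoms form a ring of six atoms, and its shape is endo. The saddle point and the minima on both sides were optimised at B3LYP-D3(BJ)/def2-SVP; every other level enters as a single point on those geometries. How high is the barrier of this step, and by how much does the number differ when another level evaluates the same structures? For the energies that answer this, the level is B3LYP-D3(BJ)/def2-SVP in the gas phase and the energies are given in electronic energy, unless something else is named; a barrier is counted from the separated molecules.

The shifts come before the barriers, with the small-basis level ahead of the two levels with triple-zeta basis sets. In the calculation, going from B3LYP-D3(BJ)/def2-SVP to PBE0-D3(BJ)/def2-SVP//B3LYP-D3(BJ)/def2-SVP, in electronic energy in the gas phase, lowers the barrier, counted from the separated molecules, by 1.6 kcal/mol. For the next level, going from B3LYP-D3(BJ)/def2-SVP to M06-2X/6-311+G(d,p)//B3LYP-D3(BJ)/def2-SVP, in electronic energy in the gas phase, raises the barrier, counted from the separated molecules, by 5.2 kcal/mol. For the remaining one, going from B3LYP-D3(BJ)/def2-SVP to ωB97M-V/def2-TZVP//B3LYP-D3(BJ)/def2-SVP, in electronic energy in the gas phase, raises the barrier, counted from the separated molecules, by 6.2 kcal/mol.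

The barriers themselves come next. The level of the geometry yields an 8.3 kcal/mol barrier in electronic energy above the separated molecules at B3LYP-D3(BJ)/def2-SVP in the gas phase. The single point with the same basis set yields a 6.6 kcal/mol barrier in electronic energy above the separated molecules at PBE0-D3(BJ)/def2-SVP//B3LYP-D3(BJ)/def2-SVP in the gas phase. Then comes a 13.5 kcal/mol barrier in electronic energy above the separated molecules at M06-2X/6-311+G(d,p)//B3LYP-D3(BJ)/def2-SVP in the gas phase. The series closes with a 14.5 kcal/mol barrier in electronic energy above the separated molecules at ωB97M-V/def2-TZVP//B3LYP-D3(BJ)/def2-SVP in the gas phase.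

What do the four levels give for the energy of the whole step? The computed values begin with a -54.7 kcal/mol reaction energy in electronic energy between the separate, relaxed molecules of the two sides at B3LYP-D3(BJ)/def2-SVP in the gas phase. Beside it stands a -63.9 kcal/mol reaction energy in electronic energy between the separate, relaxed molecules of the two sides at PBE0-D3(BJ)/def2-SVP//B3LYP-D3(BJ)/def2-SVP in the gas phase. The third entry is a -53.3 kcal/mol reaction energy in electronic energy between the separate, relaxed molecules of the two sides at M06-2X/6-311+G(d,p)//B3LYP-D3(BJ)/def2-SVP in the gas phase. The fourth is a -53.3 kcal/mol reaction energy in electronic energy between the separate, relaxed molecules of the two sides at ωB97M-V/def2-TZVP//B3LYP-D3(BJ)/def2-SVP in the gas phase.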